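Look at the two molecules on the board with me, the way the forecaster did. On seeing the structures, the forecaster thought of a dipole adding across an alkene to close a ring. Before we follow that thought, you need names: partner A is `CC(C)[C:6]#[N+:7][O-:4]`, which bears O4, C6 and N7, and partner B is `[CH2:2]=[C:3](C)SC`, which bears C2 and C3. Written out with labels, the step is `CC(C)[C:6]#[N+:7][O-:4].CS[C:3](C)=[CH2:2]>>CS[C@@:3]1(C)[C:6](C(C)C)=[N:7][O:4][CH2:2]1`.

What can you read off the drawing yourself? Two new bonds appear. C6-C3 forms, and O4-C2 forms. C3 carries a methyl group and a methylthio group, C2 is a plain methylene end, and C6 carries an isopropyl group. The product holds a five-membered ring.

Now to the reasoning toward the guesses. The forecaster reasoned that the substituents on C3 and the isopropyl group on C6 would keep the carbon-carbon contact long. It reasoned that the open methylene end would let the oxygen come close. The forecaster argued that the sulfur lone pair would push electron density toward C2, and that it would also steady positive character at C3. The oxygen-carbon contact was therefore expected to be the shorter of the two. For the barrier, the forecaster assumed that additions of this sort would cost little, and it thought that the groups on C3 and C6 would add some cost. The forecaster judged that the forming bonds would still be long at the saddle point and that the step would release much energy, so it expected an early transition state.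

So much for reasoning from the drawing. Where do the atoms stand at the saddle point? In the optimised structure the reacting atoms form a ring of five, and you find a C6-C3 distance of 2.19 Å at the transition state. On this carbon-carbon contact, the forecast of 2.30 Å for C6-C3 is 0.11 Å longer than the calculated value and counts as a hit. And the other contact? The same structure has an O4-C2 distance of 2.24 Å. The forecast of 2.05 Å for O4-C2 is 0.19 Å shorter than the calculated value.

How far have these bonds come? A word on conventions before you hear it: the charges are IAO charges and the bond orders are of Wiberg's kind, in the IAO basis, at B3LYP-D3(BJ)/def2-SVP. By that count, C6-C3 has covered 33% of the way to its product bond order at the transition state, and O4-C2 has covered 28% of the way to its product bond order. As to the position of the saddle point along the path, the blind forecast that the transition state would be early holds: the saddle point is early.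

That leaves the height of the climb. Note the convention once: energies are given in electronic energy with zero-point energy at M06-2X/def2-TZVP//B3LYP-D3(BJ)/def2-SVP in the gas phase, unless something else is named, and a barrier is counted from the complex of the two partners. The calculation finds a 27.0 kcal/mol barrier in electronic energy with zero-point energy above the complex of the two partners at M06-2X/def2-TZVP//B3LYP-D3(BJ)/def2-SVP in the gas phase. Set against that number, the blind forecast of 12.0 kcal/mol for the barrier in electronic energy with zero-point energy above the complex of the two partners at M06-2X/def2-TZVP//B3LYP-D3(BJ)/def2-SVP in the gas phase lies 15.0 kcal/mol under the calculated value.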